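Start with the groups on the reacting atoms in `C[C:1]([CH:9]=[CH2:6])=[CH2:4].C[CH:3]=[S:8]>>C[C:1]1=[CH:9][CH2:6][C@@H:3](C)[S:8][CH2:4]1`. The step drawn here, read from left to right, is a hetero-Diels-Alder reaction of a diene with a thiocarbonyl compound. What stands on the left? One molecule is the diene `[CH2:6]=[CH:9][C:1](=[CH2:4])C`, with methylene ends at C4 and C6 and a methyl group on the inner carbon C1. The other is the thiocarbonyl compound `C[CH:3]=[S:8]`, whose carbon C3 bears a methyl group and one hydrogen, and whose sulfur is S8. What stands on the right? You find one molecule, `C[C:1]1=[CH:9][CH2:6][C@@H:3](C)[S:8][CH2:4]1`, a ring of six atoms with one sulfur in it. Which bonds are new? C6-C3 forms, joining one diene end to the thiocarbonyl carbon, and C4-S8 forms, joining the other end to the sulfur. Which double bonds are gone? C1-C4, C6-C9 and C3-S8 each drop to a single bond, and C9-C1 rises to a double bond. Look at C3 once more: in the product it is drawn as a stereocentre, and its methyl group stands next to the ring sulfur. The class is one in which two molecules become one; a single level serves throughout, B3LYP-D3(BJ)/def2-SVP in the gas phase, for geometries and harmonic frequencies too; for both reaction energies the reactant side's energy is taken off the product side's: a difference between the separate, relaxed molecules of the two sides. The correction of this step is +4.7 kcal/mol: its reaction energy is -41.7 kcal/mol in electronic energy and -37.0 kcal/mol with zero-point energy. The correction is a change in zero-point energy, the energy that every vibration keeps even at absolute zero: two molecules end as one, so free motion has turned into further vibrations, and the product side holds more zero-point energy. Across all classes, over 30,156 computed steps in which two molecules become one (none larger than 28 non-hydrogen atoms), the corrections have +4.5 kcal/mol as their median, and four in five of them lie from +3.4 kcal/mol to +5.6 kcal/mol; for a similar step of a class not counted here the rule by the count of molecules says: add 4.5 kcal/mol to its electronic reaction energy; margin 1.1 kcal/mol. That count is mostly of cycloadditions, though, and a whole class of any kind can lie outside its margin. Among 160 counted steps of this class the median correction is +3.9 kcal/mol; +3.1 kcal/mol to +4.7 kcal/mol holds four in five; this step lies at the upper end of that range. On a further step of the class the estimate of the reaction energy with zero-point energy is its electronic reaction energy plus 3.9 kcal/mol, with a margin of 0.8 kcal/mol, and at least four in five of the counted corrections lie that near the median; a margin here is on the correction alone, not on the reaction energy's own accuracy. Worked on this step, the rule by the count of molecules gives -37.2 kcal/mol; the calculation has -37.0 kcal/mol; the two lie 0.2 kcal/mol apart, inside the count's margin of 1.1 kcal/mol. By the class's rule the estimate is -41.7 kcal/mol plus 3.9 kcal/mol, or -37.8 kcal/mol: a gap of 0.8 kcal/mol to the computed -37.0 kcal/mol, inside that rule's margin of 0.8 kcal/mol; the nearer estimate is the one by the count of molecules.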